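The step as drawn is `N#CC[N:5]=[N+:4]=[N-:2].CCO[C:1]#[CH:7]>>CCO[c:1]1[n:2][n:4][n:5](CC#N)[cH:7]1`. As drawn, from left to right, this step is a 1,3-dipolar cycloaddition of an azide to an alkyne.

Which groups sit at the ends of the azide? N5 carries a methylene carbon, and that carbon carries the cyano group. N2, at the other end of the chain of three nitrogens, carries no substituent and bears the formal negative charge. The central N4 bears the formal positive charge.

Which groups sit on the alkyne? C1 carries the oxygen of the ethoxy group, and C7 carries a hydrogen. The alkyne is terminal.

Which bonds change, and between which atoms? Two bonds form. N5-C7 forms between the nitrogen with the methylene carbon and the carbon with the hydrogen. N2-C1 forms between the bare end of the azide and the carbon with the oxygen. C7-C1 is drawn triple in the alkyne and double in the product.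

What is the product? It is a five-membered ring of three nitrogens and two carbons, with no formal charge on any atom. In that ring C7 stands between C1 and N5, and N4 stands between N2 and N5.

All barriers rest on electronic energies from B3LYP-D3(BJ)/def2-SVP; every barrier is taken from the separated molecules; a solvent model enters by single points alone, on the geometries optimised in the gas phase. For this step the calculation gives a barrier of 14.3 kcal/mol in the gas phase and of 15.7 kcal/mol in a conductor-like polarizable continuum model of toluene: the change of medium shifts the barrier by +1.4 kcal/mol. With 486 steps of this class counted, this change of medium moves the barrier by +1.1 kcal/mol in the median; +0.6 kcal/mol to +1.7 kcal/mol covers eight of ten steps; this step is one of the counted; it lies within that span. With a further step of the class in view, the barrier in the gas phase plus 1.1 kcal/mol serves as the estimate of the one in the conductor-like model of toluene; the margin that goes with the estimate is 0.6 kcal/mol (so far does the span reach from its median); no error of a continuum model is in that margin, only the spread of the shift; with 0.6 kcal/mol of margin on 1.1 kcal/mol, eight cases of ten share the sign of the shift, while its size runs from +0.6 kcal/mol to +1.7 kcal/mol. For the step at hand, 14.3 kcal/mol plus 1.1 kcal/mol gives 15.4 kcal/mol; the calculation in the conductor-like model of toluene gives 15.7 kcal/mol, so that 0.3 kcal/mol lies between the two, inside the margin; without the 1.1 kcal/mol of the rule the gap is 1.4 kcal/mol.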